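`C[N+:4](C)([CH2:6][CH3:2])[CH-:9]C1CC1`

Take H2-C9, H2-C2 and C6-N4: these are the bonds to be made and broken in `C[N+:4](C)([CH2:6][CH3:2])[CH-:9]C1CC1>>[CH2:2]=[CH2:6].C[N:4](C)[CH2:9]C1CC1`. As drawn, from left to right, this step is an alpha',beta elimination of a free ammonium ylide over five centres, the ylide carbon taking the beta hydrogen, giving an alkene and a tertiary amine. What is the reactant? It is `C[N+:4](C)([CH2:6][CH3:2])[CH-:9]C1CC1`, with a positive charge on N4 and a negative charge on C9, and these two charged atoms are bonded to each other. What else does N4 carry? It carries two methyl groups and an ethyl group, bonded through C6. C2 is the methyl end of that ethyl group, and it bears H2. C9 bears one hydrogen and a cyclopropyl group. What happens to the bonds? H2-C2 breaks, H2-C9 forms as a new bond, C6-N4 breaks, and C2-C6 rises to a double bond. What comes out? You get ethene, `C=C`, and the amine `C[N:4](C)[CH2:9]C1CC1`, where N4 is neutral and bears three carbons, and C9, neutral too, bears two hydrogens. Both barriers start from the reactant at its lowest located minimum; B3LYP-D3(BJ)/def2-SVP is the level of geometries, harmonic frequencies and energies alike; the gas is ideal, 1 atm, 298.15 K; in this class one molecule passes through the saddle point. To the electronic barrier are added the changes in zero-point energy and thermal enthalpy and the entropy term, which is minus the temperature times the change in entropy. A correction of -2.2 kcal/mol leads from this step's barrier of 5.8 kcal/mol in electronic energy to 3.6 kcal/mol in free energy. -0.2 kcal/mol is the entropy term by itself: translation and nearly all rotation of the single molecule carry through to the saddle point unchanged. 35 steps of the class are counted: their median correction is -2.9 kcal/mol, and four of five run from -4.2 kcal/mol to -1.5 kcal/mol; this step's correction lies inside that range. The class's lesson for a further step: electronic barrier less 2.9 kcal/mol for the barrier in free energy; a margin of 1.4 kcal/mol covered at least four in five counted steps. The rule's answer for this step is 2.9 kcal/mol, the calculated barrier 3.6 kcal/mol; they part by 0.7 kcal/mol: inside the margin.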